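`CN(C)C(=O)[CH:5]=[N+:7]=[N-:6].CCO[C:4]#[CH:1]>>CCO[C:4]1=[CH:1][C@@H:5](C(=O)N(C)C)[N:7]=[N:6]1`

`CN(C)C(=O)[CH:5]=[N+:7]=[N-:6].COC[C:4]#[CH:1]>>COC[C:4]1=[CH:1][C@H:5](C(=O)N(C)C)[N:7]=[N:6]1`

The pair shown is made of two reactions of a single class: from left to right as drawn, a 1,3-dipolar cycloaddition of a diazo compound to an alkyne each time.

Both the ethoxy member and the methoxymethyl member start from the same diazo compound: C5 carries one hydrogen and the dimethylamide group and is joined to N7, which is joined to N6, with a positive formal charge on N7 and a negative one on N6. Its partner on the left-hand side is a terminal alkyne, with C1 bearing hydrogen and C4 bearing the group that differs between the members. On the right-hand side of each reaction stands a single neutral molecule with a ring of five atoms: C4, C1, C5, N7 and N6. Two bonds are new, C5-C1 and N6-C4, and they close that ring. No pair of atoms loses its bond outright. C5-N7 drops to a single bond, and C1-C4, triple on the left, is a double bond on the right. The formal charges on N7 and N6 are gone. The one change from member to member is the group on C4. In the ethoxy member it is attached through its oxygen; in the methoxymethyl member it is attached through its methylene carbon, which carries the oxygen. On both sides of each reaction this group sits directly on C4, an atom whose bonds change.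

Lower means more negative or less positive, and a lower member is named only where the two differ by more than 1.0 kcal/mol; the same structures, those optimised at B3LYP-D3(BJ)/def2-SVP, are used at both levels; either member's reaction energy is a difference between the separate, relaxed molecules of the two sides: right-hand side less left-hand side; the four reaction energies are electronic energies, computed for the gas phase.

Taken at B3LYP-D3(BJ)/def2-SVP, the reaction energy is -57.7 kcal/mol in the ethoxy member's case and -51.4 kcal/mol in the methoxymethyl member's: the ethoxy member is lower in reaction energy by 6.3 kcal/mol.

At ωB97M-V/def2-TZVP the ethoxy member shows a reaction energy of -58.8 kcal/mol, the methoxymethyl member one of -51.9 kcal/mol: the ethoxy member is lower in reaction energy by 6.9 kcal/mol.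

Run the methoxymethyl member's reaction forwards and the ethoxy member's backwards, on paper: the energy of that exchange is the methoxymethyl member's reaction energy less the ethoxy member's.

Putting ωB97M-V/def2-TZVP in place of B3LYP-D3(BJ)/def2-SVP shifts the ethoxy member's reaction energy by -1.1 kcal/mol and the methoxymethyl member's by -0.5 kcal/mol: the difference goes from +6.3 kcal/mol to +6.9 kcal/mol, a change of 0.6 kcal/mol.

For this class the count runs over 329 pairs, which draw on 315 reactions: a pair's difference changes by a median of 0.5 kcal/mol, against 2.5 kcal/mol for a reaction energy alone, both as sizes; in eight pairs out of ten the change is 1.6 kcal/mol or less; a lower member can be named at B3LYP-D3(BJ)/def2-SVP in 261 pairs: at ωB97M-V/def2-TZVP the same member is lower in 236, the other in 6, and the call is too close in 19; this pair is part of that count.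

If a further pair from the class is to be judged, no correction is applied: the difference at B3LYP-D3(BJ)/def2-SVP is taken over at ωB97M-V/def2-TZVP, and eight times out of ten that misses by 1.6 kcal/mol or less; the ranking is kept in 236 of 261 ranked pairs; single reaction energies are shifted at least twice as much, 2.5 kcal/mol against 0.5 kcal/mol in the median; the counts compare one setting with the other and give no verdict on either level.

The rule, applied to this pair, misses by 0.6 kcal/mol, within the 1.6 kcal/mol allowed; the ethoxy member stays the lower member, at B3LYP-D3(BJ)/def2-SVP and at ωB97M-V/def2-TZVP.

How often such an estimate holds was counted on some computed cases of the class; for further cases it may hold less often.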